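`CC(=O)[C:9]#[N+:2][N-:3]C.C[C:4]#[C:5]Br`

At the saddle point the reacting atoms form a ring of five atoms, C9, N2, N3, C4 and C5, and the reaction as drawn carries those labels: `CC(=O)[C:9]#[N+:2][N-:3]C.C[C:4]#[C:5]Br>>CC(=O)[c:9]1[n:2][n:3](C)[c:4](C)[c:5]1Br`. As drawn, from left to right, this step is a 1,3-dipolar cycloaddition of a nitrile imine to an alkyne.

The nitrile imine is `C[N-:3][N+:2]#[C:9]C(C)=O`, and its core is a row of three atoms: C9, N2 and N3. C9 carries an acetyl group, joined through the carbonyl carbon, and a triple bond to N2. N2 bears a formal plus charge and has no substituent, only its two neighbours in the row. N3 bears a formal minus charge and a methyl group. The alkyne is `C[C:4]#[C:5]Br`, a short chain with a triple bond between C4 and C5. C4 carries a methyl group and C5 carries a bromine atom, and neither of these two carbons has a hydrogen.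

Two bonds form in this step, and each joins one end of the row to one carbon of the alkyne. C9-C5 forms between the carbon with the acetyl group and the carbon with the bromine. N3-C4 forms between the methylated nitrogen and the carbon with the methyl group. C9-N2 and C5-C4 are both drawn triple in the reactants, and each drops to a bond of the new ring. Nothing leaves: every atom of both molecules stays in the product, the bromine included.

The product, `CC(=O)[c:9]1[n:2][n:3](C)[c:4](C)[c:5]1Br`, is a five-membered ring of three carbons and two nitrogens, and the formal charges of the row are gone. The two methyl groups now stand on neighbouring ring atoms, N3 and C4, the bromine on C5 stands next to the acetyl-bearing C9, and N2 is the one ring atom with no substituent.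

Both barriers count from the separated molecules, at B3LYP-D3(BJ)/def2-SVP, with geometries and harmonic frequencies of that level, as ideal gases at 298.15 K and 1 atm each; in this class two molecules meet at the saddle point. The Gibbs free energy of activation is the electronic barrier plus the changes in zero-point energy and thermal enthalpy, plus the entropy term, which is minus the temperature times the change in entropy. A correction of +12.3 kcal/mol leads from 7.3 kcal/mol in electronic energy to 19.6 kcal/mol in free energy. Two molecules become one unit at the saddle point, so free motion turns into vibration: the entropy term alone comes to +12.0 kcal/mol. 108 reactions of the class are counted: their median correction is +12.3 kcal/mol, and four of five run from +11.3 kcal/mol to +13.9 kcal/mol; here it lies inside that range. For a further reaction of the class: its electronic barrier plus 12.3 kcal/mol, margin 1.6 kcal/mol: enough in at least four of five counted reactions. 7.3 kcal/mol plus 12.3 kcal/mol makes 19.6 kcal/mol; computed: 19.6 kcal/mol; the gap, 0.0 kcal/mol, lies inside the margin.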